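How high is the barrier for `CO[C:2]1=[CH:6][C:9](=O)[C@@H:4]1OC(F)(F)F>>CO/[C:2]([CH:6]=[C:9]=O)=[CH:4]/OC(F)(F)F`, and how far does that number differ from one level of theory to another?

Begin with the bonds. C9-C4 breaks, and that opens the ring. C6-C2 drops to a single bond, C2-C4 rises to a double bond, and C9-C6 rises to a double bond. No new bond joins two atoms that were apart, and the carbons stay linked as an open chain, with C2 keeping the methoxy group, C4 the trifluoromethoxy group and C9 its oxygen. As drawn, from left to right, this step is an electrocyclic ring opening of a cyclobutenone to a vinylketene.

Three things are open. How high does the saddle point stand above the reactant? How do the two sides of the reaction stand against each other? And how far do those two answers differ when the level changes?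

The saddle point and the minima on both sides were optimised at B3LYP-D3(BJ)/def2-SVP, and every other level below is a single point on those structures. Unless something else is named, an energy here is an electronic energy at B3LYP-D3(BJ)/def2-SVP in the gas phase, and a barrier is counted from the reactant at its lowest located minimum. For the step, the calculation finds a barrier of 29.5 kcal/mol in electronic energy above the reactant at its lowest located minimum at B3LYP-D3(BJ)/def2-SVP in the gas phase. The two sides are then separated by a reaction energy in electronic energy between the separate, relaxed molecules of the two sides at B3LYP-D3(BJ)/def2-SVP in the gas phase that comes to 1.0 kcal/mol.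

Take PBE0-D3(BJ)/def2-TZVP next. The step now has a barrier of 32.0 kcal/mol in electronic energy above the reactant at its lowest located minimum at PBE0-D3(BJ)/def2-TZVP//B3LYP-D3(BJ)/def2-SVP in the gas phase. It also carries a reaction energy in electronic energy between the separate, relaxed molecules of the two sides at PBE0-D3(BJ)/def2-TZVP//B3LYP-D3(BJ)/def2-SVP in the gas phase that comes to 5.7 kcal/mol. Going from B3LYP-D3(BJ)/def2-SVP to PBE0-D3(BJ)/def2-TZVP//B3LYP-D3(BJ)/def2-SVP, in electronic energy in the gas phase, raises the barrier, counted from the reactant at its lowest located minimum, by 2.5 kcal/mol.

Another functional comes with ωB97M-V/def2-TZVP. Its single point yields a barrier of 32.6 kcal/mol in electronic energy above the reactant at its lowest located minimum at ωB97M-V/def2-TZVP//B3LYP-D3(BJ)/def2-SVP in the gas phase. For the two sides there is a reaction energy in electronic energy between the separate, relaxed molecules of the two sides at ωB97M-V/def2-TZVP//B3LYP-D3(BJ)/def2-SVP in the gas phase that comes to 3.8 kcal/mol. Going from B3LYP-D3(BJ)/def2-SVP to ωB97M-V/def2-TZVP//B3LYP-D3(BJ)/def2-SVP, in electronic energy in the gas phase, raises the barrier, counted from the reactant at its lowest located minimum, by 3.1 kcal/mol.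

Two levels remain, and they differ in basis set alone. The first of them assigns the step a barrier of 33.7 kcal/mol in electronic energy above the reactant at its lowest located minimum at ωB97X-D/def2-TZVP//B3LYP-D3(BJ)/def2-SVP in the gas phase. Alongside it stands a reaction energy in electronic energy between the separate, relaxed molecules of the two sides at ωB97X-D/def2-TZVP//B3LYP-D3(BJ)/def2-SVP in the gas phase that comes to 4.6 kcal/mol. Going from B3LYP-D3(BJ)/def2-SVP to ωB97X-D/def2-TZVP//B3LYP-D3(BJ)/def2-SVP, in electronic energy in the gas phase, raises the barrier, counted from the reactant at its lowest located minimum, by 4.2 kcal/mol.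

Now the other basis set. The computed step has a barrier of 33.8 kcal/mol in electronic energy above the reactant at its lowest located minimum at ωB97X-D/6-311+G(d,p)//B3LYP-D3(BJ)/def2-SVP in the gas phase. Its companion is a reaction energy in electronic energy between the separate, relaxed molecules of the two sides at ωB97X-D/6-311+G(d,p)//B3LYP-D3(BJ)/def2-SVP in the gas phase that comes to 5.1 kcal/mol. Going from B3LYP-D3(BJ)/def2-SVP to ωB97X-D/6-311+G(d,p)//B3LYP-D3(BJ)/def2-SVP, in electronic energy in the gas phase, raises the barrier, counted from the reactant at its lowest located minimum, by 4.4 kcal/mol.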